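I begin with what the forecaster could see: the drawn structures, the list of bonds that change, and the question. It saw no number of the calculation. I put myself in the same seat.

The reactant is `[H]/N=[C:9]1\[CH2:3][C@H:8]1CN`. A ring of three carbons: C9, C3, C8. C9 carries the imine nitrogen outside the ring. C8 carries H8 and the aminomethyl group. C3 is a methylene. The product is `[H]/N=[CH:9]\[C:8](CN)=[CH2:3]`. An open chain, one molecule. I compare the two pictures. C9-C3 breaks. C8-H8 breaks. C9-H8 forms. C8-C3 rises to a double bond. The reacting atoms C9, C3, C8 and H8 form a ring of four at the transition state.

Now the forecast. The forecaster reasoned that a hydrogen shift squeezed between neighbouring carbons while a carbon-carbon bond cleaves should be demanding. It reasoned that opening the small ring would take something off the cost, and that the imine nitrogen would help by accepting density. The barrier was expected to stay high all the same. For the geometry, the forecaster pictured the ring bond as substantially broken at the transition state, with the new bond to hydrogen expected to be partly formed. It reasoned that a large release of energy, set against ring opening running ahead of the hydrogen transfer, should leave a geometry intermediate between the two sides. The guessed character was central.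

I commit to that and turn to the calculation.

The RGD1 data set reports no path followed from this saddle point at a DFT level; it assigned the saddle point to this reaction with a trained classifier. The saddle point and the energies are the set's: electronic energies at B3LYP-D3/TZVP in the gas phase, each side as the set optimised it. Ours, at B3LYP-D3(BJ)/def2-SVP on the set's geometries, are the bond orders (Wiberg, IAO basis) and the IAO charges.

Geometry comes next in my check. The saddle point shows lengths of 1.51 Å for C9-H8 and 1.21 Å for C8-H8 and 2.55 Å for C9-C3 at the transition state. For the two bonds to H8: C8-H8 at the transition state, 1.21 Å, is shorter than C9-H8, 1.51 Å. I look at the bond orders as well, and the calculation gives a bond order of 0.33 for C9-C3 at the transition state and a bond order of 1.35 for C8-C3. On how far each has come: C9-C3 has made 54% of its change in bond order, and C9-H8 has made 34% of its change in bond order. For the third bond, C8-H8 has made 39% of its change in bond order. As an overall figure, on average the three forming and breaking bonds stand at 42% of their change in bond order. The charges interest me too: the calculation puts -0.55 e on C3 and 0.24 e on H8.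

Now the energies. The calculation gives a 71.2 kcal/mol barrier above the reactant. It gives a reaction energy of -19.9 kcal/mol. For the back reaction it gives a reverse barrier above the product that comes to 91.1 kcal/mol.

I go through the items one by one. On the new bond to hydrogen: the blind forecast of 1.40 Å for C9-H8 at the transition state was 0.11 Å too short, which counts as a hit. On the ring bond: the forecast of 2.10 Å for C9-C3 was 0.45 Å too short. On the character of the saddle point: the blind forecast that the transition state would be central holds: the transition state is central. On the height: the blind forecast of 45.0 kcal/mol for the barrier was 26.2 kcal/mol too low.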